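Take this step and ask which bonds have to be made and which broken, label by label: `CC/[CH:5]=[CH:2]/C=O.C[C:9](=[O:1])[O:4][OH:10]>>CC[C@H:5]1[C@H:2](C=O)[O:10]1.C[C:9]([OH:1])=[O:4]`. The step drawn here, read from left to right, is an epoxidation of an alkene by a peracid (the Prilezhaev reaction). Three bonds form: C5-O10, C2-O10 and H10-O1. Two break: O10-O4 and O10-H10. What is the molecule that carries C5 and C2? It is an unsaturated aldehyde with its double bond between those two carbons. C5 bears an ethyl group and one hydrogen; C2 bears the aldehyde group and one hydrogen. And its partner? That is peracetic acid: C9 bears a methyl group, a double bond to O1 and a single bond to O4, while O4 is joined to O10, and O10 carries H10. What do you find on the product side? O10 passes from O4 to the two alkene carbons, and a three-membered ring of C5, C2 and O10 closes, which makes this product an epoxide. C5-C2 drops to a single bond. The second product is acetic acid. H10 passes from O10 to O1, C9-O1 drops to a single bond, and O4-C9 rises to a double bond.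

Both levels are run on one set of geometries, from B3LYP-D3(BJ)/def2-SVP; a reaction energy is the difference between the separate, relaxed molecules of the two sides; the comparison is of electronic energies in the gas phase. The reaction energy of this step is -44.5 kcal/mol at B3LYP-D3(BJ)/def2-SVP, -47.2 kcal/mol at ωB97M-V/def2-TZVP: the reaction energy shifts by -2.7 kcal/mol. Over 503 counted steps of this class, the median shift is -2.0 kcal/mol, with eight of ten between -2.8 kcal/mol and -1.4 kcal/mol; this step is among those counted and lies inside that span. For a further step in this class, take 2.0 kcal/mol off its reaction energy at B3LYP-D3(BJ)/def2-SVP to estimate the one at ωB97M-V/def2-TZVP, with a margin of 0.8 kcal/mol, that span's farthest reach from its median; what the margin covers is the shift's spread among the counted steps, not the error of either level. This step by the rule: -44.5 kcal/mol less 2.0 kcal/mol comes to -46.5 kcal/mol, against -47.2 kcal/mol at ωB97M-V/def2-TZVP, 0.7 kcal/mol away, inside the margin.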